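Which bonds have to be made and broken, named by their atom labels, in `Brc1ccc([C:1]#[N+:7][S-:3])cc1.C[C:4]#[C:5]Br>>C[c:4]1[s:3][n:7][c:1](-c2ccc(Br)cc2)[c:5]1Br`?

As drawn, from left to right, this step is a 1,3-dipolar cycloaddition of a nitrile sulfide to an alkyne.

C1-C5 and S3-C4 are the two new bonds on the product side, and no bond between labelled atoms is gone altogether. Two molecules stand on the left. The first is the nitrile sulfide, a chain of C1, N7 and S3 with a triple bond between C1 and N7, a formal positive charge on N7 and a formal negative charge on S3. C1 carries a benzene ring, and that ring bears a bromine atom para to C1. The second is the alkyne, three carbons long, with a triple bond between C4 and C5; C4 carries a methyl group and C5 carries a bromine atom. One neutral molecule stands on the right, built on a five-membered ring of S3, N7, C1, C5 and C4, and its drawing has no formal charges. C1-N7 and C5-C4, both triple on the left, are ring bonds on the right. The new bonds join the aryl-bearing C1 to the bromine-bearing C5, and the sulfur S3 to the methyl-bearing C4.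

By reaction energy is meant the difference between the separate, relaxed molecules of the two sides; all energies are electronic energies in the gas phase; only the level of the energy changes: the geometries are those of B3LYP-D3(BJ)/def2-SVP.

This step's reaction energy is -71.6 kcal/mol at B3LYP/def2-SVP and -81.9 kcal/mol at B3LYP-D3(BJ)/def2-SVP; the shift is -10.3 kcal/mol.

In this class, with 396 steps counted, shifts run from -10.6 kcal/mol to -7.0 kcal/mol in eight cases of ten, with a median of -8.8 kcal/mol; this step, one of those counted, lies inside that span.

For a further step of this class, take 8.8 kcal/mol off the value at B3LYP/def2-SVP, and the result estimates its reaction energy at B3LYP-D3(BJ)/def2-SVP, allowing 1.8 kcal/mol, that span's farthest reach from its median; what the margin covers is the shift's spread among the counted steps, not the error of either level.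

On this step: -71.6 kcal/mol less 8.8 kcal/mol gives -80.4 kcal/mol, where B3LYP-D3(BJ)/def2-SVP gives -81.9 kcal/mol; 1.5 kcal/mol apart, inside the margin. B3LYP-D3(BJ)/def2-SVP puts this step's reaction energy too high: on the same geometries ωB97M-V/def2-TZVP gives -89.8 kcal/mol.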